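Note to self on the cyano shift `[H]/[O+:8]=[C-:6]/[O:1][C:3]#N>>N#[C:3][C:6](=[O:1])[OH:8]`. On seeing the structures, the forecaster thought of a shift of a group from one atom to its neighbour within a carbene. The forecaster reasoned that C6 bears a lone pair and an empty orbital, and that both oxygens, O8 and O1, feed electron density into it. It reasoned that this support from two oxygens should make the carbene more stable than a bare one, so the barrier should sit above that of an unstabilised carbene. The forecaster argued that the cyano carbon could bridge O1 and C6 with its pi system, and that the triple bond and the nitrogen lone pair could take up electron density as the bond to oxygen loosens, though it was mistaken about the lone pair, which is already filled: the acceptors are the triple bond's empty pi* orbitals. The barrier was therefore expected to stay below what an alkyl shift would need. The forecaster judged the driving force to be very large, because a divalent carbon would become a carbonyl group with a new carbon-carbon bond. From that it expected an early transition state. C3-O1 should there be stretched only somewhat beyond its length in the reactant, and C6-C3 was expected to be long.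

What I can read off the drawings myself: in the reactant `[H]/[O+:8]=[C-:6]/[O:1][C:3]#N` the cyano carbon C3 hangs on O1, and O1 is bonded to C6, which also carries the protonated O8. In the product `N#[C:3][C:6](=[O:1])[OH:8]` C3 is bonded to C6, O1 is the carbonyl oxygen and O8 is a plain hydroxyl oxygen. So C6-C3 forms and C3-O1 breaks. C6-O1 rises to a double bond and C6-O8 drops to a single bond. The reacting atoms C3, O1 and C6 form a ring of three atoms at the transition state.

The energies are electronic energies at B3LYP-D3/TZVP in the gas phase, each side as the set optimised it: the energies and the saddle point come from the RGD1 data set, which assigned the saddle point to this reaction with a trained classifier and reports no path followed from it at a DFT level. Ours are the bond orders (Wiberg, IAO basis) and the IAO charges, at B3LYP-D3(BJ)/def2-SVP on the set's geometries.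

Geometry comes before energies in these notes. The optimised saddle point has C6-C3 measuring 1.61 Å at the transition state. On this carbon-carbon distance, the forecast of 1.95 Å for C6-C3 is 0.34 Å longer than the calculated value. The bond to oxygen shows C3-O1 measuring 1.48 Å. The forecast of 1.60 Å for C3-O1 is 0.12 Å longer than the calculated value and counts as a hit.

Next the bond orders in the three-membered ring. I find a bond order of 0.64 for C6-C3 and a bond order of 0.69 for C3-O1. The two carbon-oxygen bonds at C6 show a bond order of 1.29 for C6-O8 and a bond order of 1.34 for C6-O1. In shares of the change: C6-C3 has made 66% of its change in bond order, and C3-O1 has made 41% of its change in bond order. At the transition state, C3-O1 is less advanced than C6-C3. On average the two forming and breaking bonds stand at 54% of their change in bond order at the transition state. As to where the saddle point sits between the two sides, the blind forecast that the transition state would be early does not hold: this is a central transition state.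

Now the energies. The step has a reaction energy that comes to -67.1 kcal/mol. For the way back there is a 95.2 kcal/mol reverse barrier above the product. In the forward direction the calculation gives a barrier above the reactant that comes to 28.0 kcal/mol. For this height, the blind forecast of 18.0 kcal/mol for the barrier lies 10.0 kcal/mol under the calculated value.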